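`C[C@@H:5]1[CH:4]=[C:8](Cl)[CH2:3][C:1]1=[O:2]`

Let us start with what stands around the carbon that is going to leave. C1 is a ketone carbon, double-bonded to O2, and it has two ring neighbours: C5, which carries a methyl group and a hydrogen, and C3, a plain methylene. C3 is joined to C8, which carries the chlorine. C8 is double-bonded to C4, and C4 is bonded to C5, which completes the five-membered ring. The methyl group stands directly on one of the atoms bonded to C1, and the chlorine stands one atom further away from C1 on the other side.

Written out, the step is `C[C@@H:5]1[CH:4]=[C:8](Cl)[CH2:3][C:1]1=[O:2]>>C/[CH:5]=[CH:4]\[C:8](Cl)=[CH2:3].[C-:1]#[O+:2]`.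

The step drawn here, read from left to right, is a cheletropic loss of carbon monoxide from a cyclic ketone to a diene.

Reading the two sides against each other, C5-C1 breaks and C3-C1 breaks. C5-C4 rises to a double bond, C8-C3 rises to a double bond, C1-O2 rises to a triple bond, and C4-C8 drops to a single bond. C1 departs with O2 as carbon monoxide, and the methyl group and the chlorine stay on the diene.

We have a saddle point for this step. It and the minima on both sides were optimised at B3LYP-D3(BJ)/def2-SVP in the gas phase. Every other level we look at is a single point on those structures. How high is the barrier at each of them? And how large is the reaction energy at each?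

Barriers are counted from the reactant at its lowest located minimum; unless something else is named they are given in electronic energy, in the gas phase, at B3LYP-D3(BJ)/def2-SVP. On the board goes a barrier in electronic energy above the reactant at its lowest located minimum at B3LYP-D3(BJ)/def2-SVP in the gas phase that comes to 56.0 kcal/mol. Beside it we write a barrier in electronic energy above the reactant at its lowest located minimum at PBE0-D3(BJ)/def2-TZVP//B3LYP-D3(BJ)/def2-SVP in the gas phase that comes to 60.0 kcal/mol. The third value on the board is a barrier in electronic energy above the reactant at its lowest located minimum at ωB97X-D/def2-SVP//B3LYP-D3(BJ)/def2-SVP in the gas phase that comes to 64.9 kcal/mol. The calculation then gives a barrier in electronic energy above the reactant at its lowest located minimum at ωB97X-D/6-311+G(d,p)//B3LYP-D3(BJ)/def2-SVP in the gas phase that comes to 61.4 kcal/mol.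

Now the energy of the whole step, from `C[C@@H]1C=C(Cl)CC1=O` to `C=C(Cl)/C=C\C` and `[C-]#[O+]`, again as four values in the same sequence. We begin with a reaction energy in electronic energy between the separate, relaxed molecules of the two sides at B3LYP-D3(BJ)/def2-SVP in the gas phase that comes to 30.3 kcal/mol. Beside it stands a reaction energy in electronic energy between the separate, relaxed molecules of the two sides at PBE0-D3(BJ)/def2-TZVP//B3LYP-D3(BJ)/def2-SVP in the gas phase that comes to 36.2 kcal/mol. The third value is a reaction energy in electronic energy between the separate, relaxed molecules of the two sides at ωB97X-D/def2-SVP//B3LYP-D3(BJ)/def2-SVP in the gas phase that comes to 35.2 kcal/mol. The calculation closes the row with a reaction energy in electronic energy between the separate, relaxed molecules of the two sides at ωB97X-D/6-311+G(d,p)//B3LYP-D3(BJ)/def2-SVP in the gas phase that comes to 31.0 kcal/mol.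

Last, we set each single point against the barrier at the level of the optimisation, keeping the sequence of the barriers. We start with the first single point: in electronic energy in the gas phase, the change from B3LYP-D3(BJ)/def2-SVP to PBE0-D3(BJ)/def2-TZVP//B3LYP-D3(BJ)/def2-SVP raises the barrier, counted from the reactant at its lowest located minimum, by 4.0 kcal/mol. For the second single point, in electronic energy in the gas phase, the change from B3LYP-D3(BJ)/def2-SVP to ωB97X-D/def2-SVP//B3LYP-D3(BJ)/def2-SVP raises the barrier, counted from the reactant at its lowest located minimum, by 8.9 kcal/mol. And for the third, in electronic energy in the gas phase, the change from B3LYP-D3(BJ)/def2-SVP to ωB97X-D/6-311+G(d,p)//B3LYP-D3(BJ)/def2-SVP raises the barrier, counted from the reactant at its lowest located minimum, by 5.4 kcal/mol.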